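`O=[C:1]=[C:3](Cl)Cl.COC(=O)OC[C:6]#[CH:9]`

Two chlorine atoms sit on C3 in the reaction `O=[C:1]=[C:3](Cl)Cl.COC(=O)OC[C:6]#[CH:9]>>COC(=O)OC[C:6]1=[CH:9][C:3](Cl)(Cl)[C:1]1=O`, and C3 is doubly bonded to C1, which also carries a doubly bonded oxygen atom. On the other side, C9 bears one hydrogen atom and is triply bonded to C6, and C6 carries a methylene group joined through oxygen to a carbonate group with a methyl end. As drawn, from left to right, this step is a [2+2] cycloaddition of a ketene with an alkyne to a cyclobutenone. Partner A is `O=[C:1]=[C:3](Cl)Cl`, which bears C1 and C3, and partner B is `[CH:9]#[C:6]COC(=O)OC`, which bears C6 and C9. C3-C9 and C1-C6 form in this step. C3-C1 drops to a single bond, and C6-C9 is drawn triple in partner B and double in the product. The product holds a four-membered ring with a ketone oxygen, two chlorine atoms and the carbonate side chain on it. Do the two new bonds grow at one pace, or does one of them come first? Which partner supplies electrons, and what does bending each partner into shape cost?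

The optimised saddle point has C3-C9 at 2.81 Å and C1-C6 at 1.76 Å at the transition state. The closed ring has C3-C9 at 1.51 Å at the product end of the path and C1-C6 at 1.50 Å. How far has each new bond come? Charges are IAO charges and bond orders are Wiberg bond orders in the IAO basis, at B3LYP-D3(BJ)/def2-SVP. At the transition state, C1-C6 is further along than C3-C9. C3-C9 has covered 14% of the way to its product bond order at the transition state, and C1-C6 has covered 51% of the way to its product bond order. On average the two forming bonds stand at 32% of their change in bond order, and this is an early transition state. For the two multiple bonds, the structure shows a C3-C1 bond order of 1.42 at the transition state and a C6-C9 bond order of 2.33.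

Which way does charge flow between the partners? Partner B has given up 0.24 e of charge at the transition state, and partner A has taken up 0.24 e of charge at the transition state. At the carbonyl carbon, the calculation places 0.42 e on C1 at the reactant end of the path and 0.30 e on C1 at the transition state.

How high is the barrier? Energies are given in electronic energy at ωB97M-V/def2-TZVP//B3LYP-D3(BJ)/def2-SVP in the gas phase and a barrier is counted from the separated molecules, unless something else is named. The calculation gives a barrier of 19.3 kcal/mol above the separated molecules, in electronic energy at ωB97M-V/def2-TZVP//B3LYP-D3(BJ)/def2-SVP in the gas phase. What does bending each partner into shape cost? The electronic distortion energy of partner B at B3LYP-D3(BJ)/def2-SVP in the gas phase, 6.0 kcal/mol, is smaller than that of partner A, 25.9 kcal/mol. Split into its parts, the 25.9 kcal/mol of electronic energy to distort partner A, the 6.0 kcal/mol of electronic energy to distort partner B and the electronic interaction energy of -19.0 kcal/mol between them add up to the barrier of 12.9 kcal/mol in electronic energy above the separated molecules at B3LYP-D3(BJ)/def2-SVP in the gas phase. Where does the step end? The path closes with a -56.3 kcal/mol reaction energy between the separate, relaxed molecules of the two sides, in electronic energy at ωB97M-V/def2-TZVP//B3LYP-D3(BJ)/def2-SVP in the gas phase.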